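`O=C1CC[N+:8](=[CH2:1])[N-:4]1.CC(C)O[CH:3]=[CH2:6]>>CC(C)O[C@H:3]1[CH2:1][N:8]2CCC(=O)[N:4]2[CH2:6]1`

`O=C1CC[N+:8](=[CH2:1])[N-:4]1.CN(C)C(=O)[CH:3]=[CH2:6]>>CN(C)C(=O)[C@@H:3]1[CH2:1][N:8]2CCC(=O)[N:4]2[CH2:6]1`

Read from left to right, both reactions drawn here are of one class: each is a 1,3-dipolar cycloaddition of an azomethine imine to an alkene.

The isopropoxy member and the dimethylcarbamoyl member differ at a single position, the group on C3 of the alkene. In the isopropoxy member that group is joined to C3 through an ether oxygen, which carries the isopropyl group; in the dimethylcarbamoyl member it is joined through a carbonyl carbon, which carries a dimethylamino nitrogen. The other alkene carbon, C6, is a methylene end in both. The dipole is the same molecule in both members, a five-membered cyclic hydrazide with two ring methylene groups. Its exocyclic methylene carbon C1 is doubly bonded to the positively charged N8, and the negatively charged N4 is bonded to N8 and to the ring carbonyl carbon. Two bonds form, C1-C3 and N4-C6. C1-N8 drops to a single bond, C3-C6 drops to a single bond, and no bond between two atoms is lost. The changed group thus sits directly on C3, an atom that gains a bond. Each product is a neutral bicycle of two five-membered rings that share a nitrogen-nitrogen bond. In it, C3 stands between C1 and C6 and still bears the group of its member.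

The zero of both barriers is the separated molecules; every barrier below is an electronic energy in the gas phase; two barriers that lie 1.0 kcal/mol or less apart count as too close to call; both levels use one set of geometries, optimised at B3LYP-D3(BJ)/def2-SVP. Each member's transition state is the exo one; the endo paths are not compared here.

At B3LYP/def2-SVP one finds a barrier of 19.9 kcal/mol for the isopropoxy member and of 13.8 kcal/mol for the dimethylcarbamoyl member; the dimethylcarbamoyl member's is the lower by 6.1 kcal/mol.

For the isopropoxy member the barrier at B3LYP-D3(BJ)/def2-SVP is 11.0 kcal/mol, for the dimethylcarbamoyl member it is 3.5 kcal/mol: the two lie 7.5 kcal/mol apart, and the dimethylcarbamoyl member has the lower barrier.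

Between B3LYP/def2-SVP and B3LYP-D3(BJ)/def2-SVP the two barriers move by -8.9 kcal/mol (the isopropoxy member) and -10.3 kcal/mol (the dimethylcarbamoyl member); the dimethylcarbamoyl member's barrier less the isopropoxy member's makes a gap of -6.1 kcal/mol before the change and of -7.5 kcal/mol after, a move of 1.4 kcal/mol.

With 105 pairs of 134 reactions of this class counted, 9.3 kcal/mol is the median size of a barrier's move and 0.8 kcal/mol that of a gap's; eight of ten gaps move by 1.3 kcal/mol or less; of the 74 pairs whose gap is called at B3LYP/def2-SVP, the order at B3LYP-D3(BJ)/def2-SVP is the same in 65, the reverse in none and too close to call in 9; the class's count takes in this pair too.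

Where a further pair of the class comes in, the gap at B3LYP-D3(BJ)/def2-SVP is estimated as the gap at B3LYP/def2-SVP, plus or minus 1.3 kcal/mol in eight cases of ten; a barrier by itself moves by 9.3 kcal/mol in the median, at least twice as far as a gap (0.8 kcal/mol); these numbers leave aside how near either level comes to the truth.

Here the gap moves by 1.4 kcal/mol, which is beyond the allowance of 1.3 kcal/mol; the dimethylcarbamoyl member has the lower barrier at B3LYP/def2-SVP and at B3LYP-D3(BJ)/def2-SVP alike: the order holds.

How often such an estimate holds was counted on some computed cases of the class; for further cases it may hold less often.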